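`Clc1ccc([C:4]#[N+:8][S-:6])cc1.C[C:2]#[CH:9]>>C[c:2]1[s:6][n:8][c:4](-c2ccc(Cl)cc2)[cH:9]1`

`Clc1ccc([C:4]#[N+:8][S-:6])cc1.OC[C:2]#[CH:9]>>OC[c:2]1[s:6][n:8][c:4](-c2ccc(Cl)cc2)[cH:9]1`

Read from left to right, both reactions drawn here are of one class: each is a 1,3-dipolar cycloaddition of a nitrile sulfide to an alkyne.

One thing separates the two reactions: the group on C2, which is a methyl group in the methyl member and a hydroxymethyl group in the hydroxymethyl member. The nitrile sulfide is the same molecule in both. Its C4 carries a para-chlorophenyl ring and is joined by a drawn triple bond to N8, which bears the formal plus charge; N8 is joined to S6, which bears the formal minus charge. The other partner is a terminal alkyne, with a drawn triple bond between C9, which carries the hydrogen, and C2. In both members two new bonds form: C4-C9 and S6-C2. No bond breaks as drawn. C4, N8, S6, C2 and C9 close a five-membered ring, with sulfur and nitrogen as neighbours. The changed group sits directly on C2, an atom of the new S6-C2 bond; the hydroxyl oxygen of the hydroxymethyl member stands one carbon further off. The products are isothiazoles with the para-chlorophenyl ring on C4, a hydrogen on C9, and the methyl or hydroxymethyl group on C2.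

Both members' barriers are counted from the separated molecules; the kind of energy and the medium stay the same throughout: electronic energy, in the gas phase; two barriers that lie 1.0 kcal/mol or less apart count as too close to call; each structure is the one optimised at B3LYP-D3(BJ)/def2-SVP, whatever the level of its energy.

The barriers at B3LYP-D3(BJ)/def2-SVP are 7.8 kcal/mol for the methyl member and 5.2 kcal/mol for the hydroxymethyl member: the hydroxymethyl member has the lower barrier, by 2.6 kcal/mol.

The methyl member's barrier stands at 11.9 kcal/mol and the hydroxymethyl member's at 9.3 kcal/mol at ωB97M-V/def2-TZVP, a gap of 2.6 kcal/mol with the hydroxymethyl member as the lower.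

The change from B3LYP-D3(BJ)/def2-SVP to ωB97M-V/def2-TZVP moves the methyl member's barrier by +4.1 kcal/mol and the hydroxymethyl member's by +4.1 kcal/mol: taken as the hydroxymethyl member's barrier less the methyl member's, the gap is -2.6 kcal/mol before the change and after, the same to the tenth.

Taking the counted pairs of the class together, 312 pairs of 247 reactions, a barrier's move has a median size of 3.8 kcal/mol, a gap's move one of 0.3 kcal/mol, and eight of ten gaps move by no more than 0.7 kcal/mol; the order that is called at B3LYP-D3(BJ)/def2-SVP, in 99 pairs, stands at ωB97M-V/def2-TZVP in 84, is turned round in none and is too close to call in 15; this pair is among those counted.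

As for a further pair of this class, the estimate of the gap at ωB97M-V/def2-TZVP is the gap at B3LYP-D3(BJ)/def2-SVP, to within 0.7 kcal/mol in eight cases of ten; a barrier by itself moves by 3.8 kcal/mol in the median, at least twice as far as a gap (0.3 kcal/mol); these numbers leave aside how near either level comes to the truth.

For this pair the gap's move is 0.0 kcal/mol: within the 0.7 kcal/mol that covers eight cases of ten; and the order stands: the lower barrier is the hydroxymethyl member's at B3LYP-D3(BJ)/def2-SVP and at ωB97M-V/def2-TZVP.

How often such an estimate holds was counted on some computed cases of the class; for further cases it may hold less often.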